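`COC(OC)[C:6](=[CH2:9])[N-:8][N+:1]#[C:4]c1ccccc1>>COC(OC)[C:6]1=[N:8][N:1]=[C:4](c2ccccc2)[CH2:9]1`

`c1ccc([C:4]#[N+:1][N-:8][C:6](c2cccnc2)=[CH2:9])cc1>>c1ccc([C:4]2=[N:1][N:8]=[C:6](c3cccnc3)[CH2:9]2)cc1`

As drawn, from left to right, either reaction is a 1,5-electrocyclisation of an N-vinyl nitrile imine.

Same in both: a phenyl group on C4 and a chain of five atoms running C4, N1, N8, C6, C9. C4-N1 is drawn as a triple bond, N1 carries the formal positive charge, N8 carries the formal negative charge, and C6 and C9 make up the vinyl unit, with C9 as an unsubstituted methylene end. Bonds: C4-C9 forms and joins the two ends of the chain; nothing breaks. C4-N1 drops to a double bond, N8-C6 rises to a double bond, and C6-C9 drops to a single bond.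

The one changed group sits on C6. In the dimethoxymethyl member it is a carbon bearing one hydrogen and two methoxy groups. In the 3-pyridyl member it is a pyridine ring, attached through a carbon with one ring carbon between it and the ring nitrogen. C6 gets no new neighbour, but both of its chain bonds change order, and it is directly bonded to C9, one end of the new bond.

Each product is a neutral five-membered ring of two nitrogens and three carbons. C9 is now a ring methylene between C4 and C6, the phenyl group stays on C4, and the changed group stays on C6.

Both members' barriers are counted from the reactant at its lowest located minimum; electronic energy and the gas phase hold for every barrier here; the energies at both levels rest on the geometries optimised at B3LYP-D3(BJ)/def2-SVP; at 1.0 kcal/mol or less a gap counts as too close to call.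

The dimethoxymethyl member comes to a barrier of 18.9 kcal/mol at M06-2X/def2-TZVP, the 3-pyridyl member to one of 17.7 kcal/mol, a gap of 1.2 kcal/mol with the 3-pyridyl member as the lower.

At ωB97M-V/def2-TZVP one finds a barrier of 13.7 kcal/mol for the dimethoxymethyl member and of 12.8 kcal/mol for the 3-pyridyl member: the two lie 0.9 kcal/mol apart, too close to call.

Going from M06-2X/def2-TZVP to ωB97M-V/def2-TZVP, the barrier of the dimethoxymethyl member moves by -5.2 kcal/mol, that of the 3-pyridyl member by -4.9 kcal/mol; the gap between the two, counted as the 3-pyridyl member's barrier less the dimethoxymethyl member's, changes from -1.2 kcal/mol to -0.9 kcal/mol, by 0.3 kcal/mol.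

Over 86 counted pairs, made of 59 reactions of this class, the sizes of the moves have these medians: 4.9 kcal/mol for a barrier, 0.1 kcal/mol for a gap; for eight of ten gaps the move is 0.3 kcal/mol or less; among the 25 pairs with a called gap at M06-2X/def2-TZVP the order is the same at ωB97M-V/def2-TZVP for 18, the other way round for none and too close to call for 7; the count holds this pair too.

Where a further pair of the class comes in, take the gap at M06-2X/def2-TZVP as the estimate of the gap at ωB97M-V/def2-TZVP, usually to within 0.3 kcal/mol; a barrier by itself moves by 4.9 kcal/mol in the median, at least twice as far as a gap (0.1 kcal/mol); the 0.3 kcal/mol comes from the spread of the gaps' moves and holds nothing of the error of either level.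

This pair's gap moves by 0.3 kcal/mol, within the 0.3 kcal/mol that eight of ten keep; the pair's order, called at M06-2X/def2-TZVP, comes too close to call at ωB97M-V/def2-TZVP.

How often such an estimate holds was counted on some computed cases of the class; for further cases it may hold less often.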